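`C=[C:9](/[N:6]=[C:8](\N)O)[OH:7]`

In the reactant, C9 carries the hydroxyl group of O7 and a methylene end and is joined by a single bond to N6, while N6 is joined by a double bond to C8, which carries an amino group and a further hydroxyl group: `C=[C:9](/[N:6]=[C:8](\N)O)[OH:7]>>C=[C:9]=[N:6][C:8](N)(O)[OH:7]`. What changes in this step is this: a carbon-oxygen bond forms, a carbon-oxygen bond breaks, a carbon-nitrogen single bond becomes a double bond and a carbon-nitrogen double bond becomes a single bond; the class of this step holds steps that start from one molecule, taken from a public data set and computed anew, that share one pattern of such changes with it. Of a structure only the changing bonds, and which of them have an atom in common, decide on membership; 9 non-hydrogen atoms is the largest member's size. The two structures are isomers, and both are neutral, with no formal charge drawn on any atom. The backbone of the reactant is an open chain that runs from the methylene carbon through C9 and N6 to C8. N6 bears no hydrogen and stands between the two carbons that exchange the oxygen. O7 shifts from one end of this carbon-nitrogen-carbon unit to the other: C9-O7 breaks and C8-O7 forms. In the same step, C8-N6 drops to a single bond and C9-N6 rises to a double bond. At the saddle point, O7, C8, N6 and C9 form a ring of four atoms. In the product, C8 is a saturated carbon bearing two hydroxyl groups, the amino group and N6, and C9 bears no oxygen and has two double bonds, one to the methylene carbon and one to N6. Both barriers count from the minimum at the reactant end of the path, at B3LYP-D3(BJ)/def2-SVP in the gas phase, with geometries and harmonic frequencies of that level; in this class one molecule passes through the saddle point. Zero-point energy is what a molecule's vibrations keep at absolute zero; a barrier takes in its change from starting point to saddle point. -2.5 kcal/mol: that is the correction of this step, whose barrier is 65.1 kcal/mol in electronic energy and 62.6 kcal/mol with zero-point energy. Four in five of 66 counted steps of the class show a correction from -2.8 kcal/mol to -1.3 kcal/mol, median -2.2 kcal/mol; this step's correction lies inside that range. With 2.2 kcal/mol taken off, the electronic barrier met the barrier with zero-point energy within 0.9 kcal/mol in at least four of five counted steps; the same serves for a further step of the class. Tried on this step: 65.1 kcal/mol with 2.2 kcal/mol taken off comes to 62.9 kcal/mol; the calculation gives 62.6 kcal/mol: 0.3 kcal/mol off, inside the margin.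

How often such an estimate holds was counted on some computed cases of the class; for further cases it may hold less often.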